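In `C[Si](C)(C)C[C@H:1](C)[C:6](=O)[CH:2]=[N+:3]=[N-:8]>>C[Si](C)(C)C[C@H:1](C)[CH:2]=[C:6]=O.[N:3]#[N:8]`, the bond C1-C2 has to be made, and the bonds C1-C6 and C2-N3 have to be broken. As drawn, from left to right, this step is a Wolff rearrangement.

The starting molecule, `C[C@@H:1](C[Si](C)(C)C)[C:6](=O)[CH:2]=[N+:3]=[N-:8]`, is a diazo ketone. C6 is its carbonyl carbon, with a double bond to oxygen. On one side C6 is bonded to C1, a stereocentre that bears one hydrogen, a methyl group and a trimethylsilylmethyl group, whose methylene carbon links the silicon to C1. On the other side C6 is bonded to C2, a carbon that bears one hydrogen and the diazo unit. In that unit N3 carries the formal plus charge and N8 the formal minus charge, and double bonds join C2 to N3 and N3 to N8.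

C2-N3 breaks, and N3 and N8 leave as dinitrogen, `[N:3]#[N:8]`, in which N3-N8 is drawn as a triple bond. C1-C6 breaks and C1-C2 forms, so C1 is now attached to the carbon that held the diazo unit. C6-C2 rises to a double bond, and the organic product is the ketene `C[C@H:1]([CH:2]=[C:6]=O)C[Si](C)(C)C`: C6, with its oxygen, is the central carbon of the new carbon-carbon-oxygen chain of double bonds, and C2 bears C1 and one hydrogen. The stereocentre at C1 is drawn on both sides, with the same three groups in the same arrangement and C2 standing where C6 stood. Neither product carries a formal charge.

Counted from the reactant at its lowest located minimum: electronic energies, gas phase, geometries from B3LYP-D3(BJ)/def2-SVP throughout. From B3LYP-D3(BJ)/def2-SVP to ωB97M-V/def2-TZVP this step's barrier goes from 47.0 kcal/mol to 38.9 kcal/mol: by -8.1 kcal/mol. The 97 steps of its class computed alike show -10.2 kcal/mol in the median for that change, eight of ten between -11.1 kcal/mol and -8.2 kcal/mol: this step lies over the upper end of that span. In eight of ten or more of these steps the class's median, added to the barrier at B3LYP-D3(BJ)/def2-SVP, gave the barrier at ωB97M-V/def2-TZVP to within 2.0 kcal/mol: on a next step of the class computed alike allow for that much. Held against this step: the sum, 36.8 kcal/mol, lies 2.1 kcal/mol from the barrier at ωB97M-V/def2-TZVP, 38.9 kcal/mol: outside the allowance.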